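`[H]/N=[C:7](N)\[N+:6](C(C)=O)=[C-:3]\[H]`

Bonds to make and break: C7-C3 and C7-N6, in `[H]/N=[C:7](N)\[N+:6](C(C)=O)=[C-:3]\[H]>>[H]/N=[C:7](N)\[CH:3]=[N:6]\C(C)=O`. In this step, as in every member of its class, a carbon-carbon bond forms and a carbon-nitrogen bond breaks; the members are steps that start from one molecule, all from a public data set and recomputed here. Of a structure only the changing bonds, and which of them have an atom in common, decide on membership; 10 non-hydrogen atoms is the largest member's size. The reactant is an open chain with no ring anywhere in the drawing, and its two formal charges sit on neighbouring atoms. N6 is the positive centre and has three substituents: a double bond to C3, an acetyl group attached through its carbonyl carbon, and a single bond to C7. C3 is the negative centre, and besides that double bond it bears one hydrogen. C7 is a guanidine carbon: it holds an amino group, a double bond to an imine nitrogen that carries a hydrogen, and the bond to N6. C3 and C7 are both attached to N6, and the two changing bonds share C7. In the step, C7-N6 breaks and C7-C3 forms, with C7 changing partner from N6 to C3. The product is a neutral open chain, with the formal charges gone. New in it is the C7-C3 bond: C3 now bears the amidine carbon, its hydrogen and the double bond to N6, and N6 bears C3 and the acetyl group alone. On geometries from B3LYP-D3(BJ)/def2-SVP throughout: electronic energies in the gas phase, with barriers from the minimum at the reactant end of the path. 37.8 kcal/mol at B3LYP/def2-SVP, 38.7 kcal/mol at B3LYP-D3(BJ)/def2-SVP: this step's barrier moves by +0.9 kcal/mol between the two. Eight of ten of the 155 steps of its class computed alike show a move between -0.3 kcal/mol and +0.8 kcal/mol, with a median of +0.3 kcal/mol: this step lies over the upper end of that span. A small median move, +0.3 kcal/mol: the allowance is what to mind; take the barrier at B3LYP/def2-SVP of a next step computed alike and add the median of its class; the barrier at B3LYP-D3(BJ)/def2-SVP should lie within 0.6 kcal/mol of that: eight of ten or more of the counted steps lay inside. Taken as it is, this step's barrier at B3LYP/def2-SVP misses the one at B3LYP-D3(BJ)/def2-SVP by 0.9 kcal/mol; the sum with the median, 38.1 kcal/mol, is 0.6 kcal/mol off, within the allowance; that allowance is the span's longer side from the median: a step can lie beyond the end nearer the median and within the allowance. This step is one of the 155 steps counted.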